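On the left of the arrow stands a bicyclic lactone, `O=[C:8]1[O:11][C@@H:5]2[CH:1]=[CH:3][C@@:4]1(C(F)(F)F)[C:10](CO)=[CH:7]2`, with C4 and C5 as its two bridgehead carbons. C4 bears a trifluoromethyl group and has no hydrogen, while C5 bears one hydrogen. Next to C4 stands C10, which carries a hydroxymethyl group. C8 is the carbonyl carbon of the lactone and O11 its ring oxygen. The six-membered carbocycle of this molecule holds two carbon-carbon double bonds, C3-C1 and C10-C7, and the lactone unit C8-O11 spans it from C4 to C5. The step as drawn is `O=[C:8]1[O:11][C@@H:5]2[CH:1]=[CH:3][C@@:4]1(C(F)(F)F)[C:10](CO)=[CH:7]2>>O=[C:8]=[O:11].OC[c:10]1[c:4](C(F)(F)F)[cH:3][cH:1][cH:5][cH:7]1`. As drawn, from left to right, this step is a retro-Diels-Alder loss of carbon dioxide from the bicyclic adduct of a 2-pyrone and an alkyne. The left side holds one molecule and the right side two. One product, `O=[C:8]=[O:11]`, is carbon dioxide, built from C8, O11 and the carbonyl oxygen of the lactone. The other, `OC[c:10]1[cH:7][cH:5][cH:1][cH:3][c:4]1C(F)(F)F`, is a benzene ring with the trifluoromethyl group on C4 and the hydroxymethyl group on the adjacent ring atom C10. Two bonds break, C4-C8 and C5-O11, and these are the two links that tie the lactone unit to the carbocycle. No bond on the product side joins two atoms that were unconnected on the reactant side. What is new lies in the order of bonds already present. O11-C8 rises to a double bond, so C8 ends with two double bonds to oxygen. Within the six-membered ring, C4-C3, C4-C10, C1-C5 and C5-C7 gain double-bond character, while C3-C1 and C10-C7, drawn double in the reactant, become bonds of the benzene ring. Both reaction energies are taken between the separate, relaxed molecules of the two sides, the reactant side's energy being taken off the product side's; a single level serves throughout, B3LYP-D3(BJ)/def2-SVP in the gas phase, for geometries and harmonic frequencies too; throughout this class one molecule becomes two. In electronic energy the reaction energy is -49.0 kcal/mol, with zero-point energy -50.7 kcal/mol: this step's correction comes to -1.7 kcal/mol. The correction is a change in zero-point energy, the energy that every vibration keeps even at absolute zero: where one molecule splits, some of its vibrations turn into translation and rotation of the two parts, which takes from the product side's zero-point energy. Whatever the class, over 8,144 computed steps in which one molecule becomes two, the largest with 24 non-hydrogen atoms, around a median of -3.8 kcal/mol, four in five of the corrections lie from -5.0 kcal/mol to -2.4 kcal/mol; so a step of no known class is estimated by its electronic reaction energy less 3.8 kcal/mol, with 1.4 kcal/mol as the margin. The 367 steps counted for this class have their median correction at -2.1 kcal/mol, and four in five of the corrections lie between -2.4 kcal/mol and -1.6 kcal/mol; this step's own correction lies inside that range. The reaction energy with zero-point energy of a further step of this class is estimated by its electronic reaction energy less 2.1 kcal/mol, the margin being 0.5 kcal/mol, that range's farthest reach from its median; the two margins come from how far the corrections scatter; the error of the level itself is in neither. This step by the coarser rule: -52.8 kcal/mol, against -50.7 kcal/mol from the calculation, a gap of 2.1 kcal/mol, outside that rule's margin of 1.4 kcal/mol. With the class's median instead, -49.0 kcal/mol less 2.1 kcal/mol makes -51.1 kcal/mol, 0.4 kcal/mol away from the computed -50.7 kcal/mol, inside the class's margin of 0.5 kcal/mol; here the class's rule comes nearer.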